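`O=[N+]([O-])c1cccc([C:4]#[N+:5][O-:6])c1.FC(F)(F)[C:9]#[CH:3]`

What does swapping the methyl group on C9 for a trifluoromethyl group do to the barrier of this cycloaddition?

Let us begin with what the drawing tells us. Take the trifluoromethyl member as written: `O=[N+]([O-])c1cccc([C:4]#[N+:5][O-:6])c1.FC(F)(F)[C:9]#[CH:3]>>O=[N+]([O-])c1cccc(-[c:4]2[n:5][o:6][cH:3][c:9]2C(F)(F)F)c1`. The aryl ring with its nitro group sits on C4, the carbon of the nitrile oxide, and C4 is joined through N5 to O6. On the alkyne, C3 carries hydrogen and C9 carries the group that varies. The methyl member uses the same nitrile oxide with `[CH:3]#[C:9]C` as its alkyne. Two bonds form, C4-C9 and O6-C3, and a ring of five atoms closes. The group we are changing therefore stands directly on an atom that gains a new bond.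

Before any numbers, let us hear a blind forecast made from the structures. The forecaster reasoned that the main flow of electrons would run from the filled orbital of the alkyne into the empty orbital of the nitrile oxide. The forecaster argued that a methyl group would raise that filled orbital and help this interaction. A trifluoromethyl group should lower both alkyne orbitals, and the forecaster judged its net electronic effect to be roughly neutral to slightly unfavourable. The size of the trifluoromethyl group on C9 should also raise the barrier somewhat at the forming C4-C9 bond. The forecaster concluded that the methyl member would have the lower barrier, and it guessed a definite gap between the two.

Unless something else is named, barriers are counted from the separated molecules and given in electronic energy, in the gas phase, at ωB97M-V/def2-TZVP//B3LYP-D3(BJ)/def2-SVP. The blind forecast that the methyl member would have the lower barrier does not hold: the barrier in electronic energy above the separated molecules at ωB97M-V/def2-TZVP//B3LYP-D3(BJ)/def2-SVP in the gas phase for the trifluoromethyl member, 11.3 kcal/mol, is lower than that for the methyl member, 16.7 kcal/mol. On the size of the difference, the blind forecast of 2.0 kcal/mol for the gap by which the methyl member would lie below the other, both barriers taken in electronic energy above the separated molecules at ωB97M-V/def2-TZVP//B3LYP-D3(BJ)/def2-SVP in the gas phase, came out 7.4 kcal/mol too large. In the calculation, the barrier in electronic energy above the separated molecules at ωB97M-V/def2-TZVP//B3LYP-D3(BJ)/def2-SVP in the gas phase of the methyl member lies 5.4 kcal/mol above that of the trifluoromethyl member.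

Now we can look at the two transition states. Throughout this part, charges are IAO charges and bond orders are Wiberg bond orders in the IAO basis, at B3LYP-D3(BJ)/def2-SVP. The transition state is early in both members.

The varied group stands on C9. The bond to ask about next is therefore C4-C9. C4-C9 at the transition state of the trifluoromethyl member, 2.31 Å, is longer than that bond at the transition state of the methyl member, 2.27 Å. The other new bond is O6-C3, at the alkyne carbon bearing hydrogen. O6-C3 at the transition state of the methyl member, 2.27 Å, is longer than that bond at the transition state of the trifluoromethyl member, 2.20 Å. Comparing the two bonds within each member, C4-C9 and O6-C3 are about equally far along at the transition state of the trifluoromethyl member, and C4-C9 and O6-C3 are about equally far along at the transition state of the methyl member.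

Turn next to the two alkyne carbons. The charge on C9 at the transition state of the trifluoromethyl member, -0.15 e, is more negative than that at the transition state of the methyl member, -0.05 e, and the charge on C3 at the transition state of the methyl member, -0.18 e, is more negative than that at the transition state of the trifluoromethyl member, -0.10 e. At the oxygen, the charge on O6 at the transition state of the trifluoromethyl member, -0.27 e, and that at the transition state of the methyl member, -0.29 e, are about the same.

The step ends in the ring product, `O=[N+]([O-])c1cccc(-c2nocc2C(F)(F)F)c1` for the trifluoromethyl member and `Cc1conc1-c1cccc([N+](=O)[O-])c1` for the methyl member. The reaction energy in electronic energy between the separate, relaxed molecules of the two sides at ωB97M-V/def2-TZVP//B3LYP-D3(BJ)/def2-SVP in the gas phase for the methyl member, -83.2 kcal/mol, is higher than that for the trifluoromethyl member, -89.5 kcal/mol.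

Which distance at the transition state goes along with the barrier in this pair?

In this pair the lower barrier in electronic energy above the separated molecules at ωB97M-V/def2-TZVP//B3LYP-D3(BJ)/def2-SVP in the gas phase goes with the shorter O6-C3 distance at the transition state.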